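`C/[N:3]=[CH:6]/[C:8](C)(O)[C:5](C)=O`

The job is to make N3-C5 and break C5-C8 in this reaction: `C/[N:3]=[CH:6]/[C:8](C)(O)[C:5](C)=O>>C[N:3]([C:5](C)=O)/[CH:6]=[C:8](\C)O`. Steps of two public data sets, computed anew, with the same pattern of forming, breaking and order-changing bonds between the same elements make up its class.

The starting material, `C/[N:3]=[CH:6]/[C:8](C)(O)[C:5](C)=O`, is a small open-chain molecule with two working groups side by side. One end is an imine: N3 carries a methyl group and a double bond to C6, and C6 carries one hydrogen. As drawn, the methyl group on N3 and the carbon C8 stand on opposite sides of that double bond. C8 has four neighbours, none of them hydrogen: C6, C5, a methyl group and a hydroxyl group. C5 is a ketone carbon, with a methyl group and a double bond to oxygen, and its single bond to C8 is the one that has to go. The molecule has no ring and no formal charge.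

Read as a plain transfer, the acetyl group, which is C5 with its methyl group and its oxygen, leaves C8 and lands on N3. C6 is the one atom between those two positions. No hydrogen changes place, and the hydroxyl group stays on C8. C8-C6 rises to a double bond, and N3-C6 drops to a single bond. At the saddle point, N3, C5, C6 and C8 form a ring of four atoms.

The product, `C[N:3]([C:5](C)=O)/[CH:6]=[C:8](\C)O`, is an enol and an amide in one molecule. N3 now bears the methyl group, the acetyl group and C6, while C8 bears its methyl and hydroxyl groups on the new double bond. As drawn, N3 and the hydroxyl group stand on opposite sides of that double bond.

The geometries come from B3LYP-D3(BJ)/def2-SVP; the barriers, electronic energies in the gas phase, count from the minimum at the reactant end of the path. From B3LYP/def2-SVP to B3LYP-D3(BJ)/def2-SVP this step's barrier goes from 61.7 kcal/mol to 60.9 kcal/mol: by -0.8 kcal/mol. Over 282 steps of the class, computed alike, that change has a median of -0.1 kcal/mol; its middle eight tenths run from -0.8 kcal/mol to +0.5 kcal/mol: this step lies at the lower edge of that span. A small median move, -0.1 kcal/mol: what counts on a next step of this class computed alike is the allowance, 0.7 kcal/mol around the barrier at B3LYP/def2-SVP with the median added: it held in eight of ten or more of these steps. On this step itself 61.7 kcal/mol with the median added gives 61.6 kcal/mol, 0.7 kcal/mol from the 60.9 kcal/mol at B3LYP-D3(BJ)/def2-SVP: within that allowance; without the median added the miss is 0.8 kcal/mol; this step is one of the 282 steps counted.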